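In `CC(C)/[CH:5]=[S+:4]/[O-:9].C[C:8]#[C:7]C(F)F>>CC(C)[C@H:5]1[S:4][O:9][C:8](C)=[C:7]1C(F)F`, two bonds have to be made, C5-C7 and O9-C8, and no bond has to be broken outright. The other changes fall on bonds that remain between their atoms: C5-S4 drops to a single bond, C7-C8 is a triple bond on the left and a double bond on the right, and S4-O9 changes its computed bond order, though it is drawn as a single bond on both sides.

Take the partners one at a time. `CC(C)/[CH:5]=[S+:4]/[O-:9]` is a chain of three atoms, C5, S4 and O9. C5 bears the isopropyl group and one hydrogen and is double-bonded to S4; S4 carries a formal positive charge and O9 a formal negative charge. `C[C:8]#[C:7]C(F)F` is an alkyne with its triple bond between C7 and C8: C8 bears a methyl group, and C7 bears the difluoromethyl group. The two ends of the chain, C5 and O9, are the atoms that take new partners, while S4 in the middle takes none. C5 pairs with C7, the carbon bearing the difluoromethyl group, and O9 pairs with C8, the carbon bearing the methyl group.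

The product `C[C:8]1=[C:7](C(F)F)[C@@H:5](C(C)C)[S:4][O:9]1` is a neutral five-membered ring, which runs C5, S4, O9, C8, C7 and back to C5. S4 now has two single bonds, one to C5 and one to O9, and the formal charges are gone. C5 is a stereocentre with four different neighbours: hydrogen, the isopropyl group, S4 and C7. At the saddle point on the way there, the reacting atoms form a ring of five atoms. How high is that saddle point?

Each number in a solvent rests on single points at the gas-phase geometries, in electronic energy at B3LYP-D3(BJ)/def2-SVP, and is set against the gas phase; the barrier is counted from the complex of the two partners; up to 0.5 kcal/mol counts as about the same. For this step the calculation finds a barrier of 18.8 kcal/mol in the gas phase. Acetonitrile raises the barrier by 0.1 kcal/mol in the conductor-like model and lowers it by 0.4 kcal/mol in SMD: both count as about the same as in the gas phase. Toluene leaves the barrier unchanged to the tenth of a kcal/mol in the conductor-like model and lowers it by 0.2 kcal/mol in SMD: both count as about the same as in the gas phase. Between the two solvents in the conductor-like model the barrier differs by 0.1 kcal/mol, which counts as about the same. The charges are IAO charges. The labelled atoms are C5, S4 and O9 of `CC(C)/[CH:5]=[S+:4]/[O-:9]` and C7 and C8 of `C[C:8]#[C:7]C(F)F`, and the bonds that change at them are C5-C7 and O9-C8, which form, C5-S4, which drops to a single bond, C7-C8, triple on the left and double on the right, and S4-O9, which changes its computed bond order but is single as drawn on both sides. At the transition state the labelled atoms bear 0.26 e less charge, signs aside, than at the reactant end of the path. In every 100 steps computed alike whose labelled atoms bear over 0.10 e less charge, signs aside, at the transition state, acetonitrile in the conductor-like model lowers the barrier in 31, raises it in 33 and leaves it about the same in 36: this step belongs to the 36 with about the same barrier; in SMD acetonitrile leaves this step's barrier about the same.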